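Student: How high is the barrier for this fragmentation, and how much does the number move when the level of theory changes?

Let us begin with the bonds. In `O=C[CH2:7][CH2:4][CH:1]=[O:5]` three bonds break: C1-H1 breaks at the aldehyde carbon, C7-H7 breaks at the methylene carbon next to the other aldehyde group, and C1-C4 breaks between them. One new bond, H1-H7, forms between the two hydrogens that are set free. C4-C7, drawn single in the reactant, rises to a double bond in `C=CC=O`, and C1-O5 rises from a double to a triple bond. What remains of C1 and O5 leaves as `[C-]#[O+]`, and the two hydrogens leave as `[H][H]`. One molecule becomes three in the same step.

Now follow the reacting atoms round: H1 sits on C1, C1 is joined to C4, C4 to C7, C7 carries H7, and H7 meets H1. At the saddle point these reacting atoms form a ring of five atoms. The saddle point and the minima on both sides of it were optimised at B3LYP-D3(BJ)/def2-SVP; every other level is a single point on those geometries.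

A convention comes before any energy: energies are given in electronic energy at B3LYP-D3(BJ)/def2-SVP in the gas phase, unless something else is named, and a barrier is counted from the minimum at the reactant end of the path.

How high is the climb at the geometry's own level? For this step the calculation gives a barrier in electronic energy above the minimum at the reactant end of the path at B3LYP-D3(BJ)/def2-SVP in the gas phase that comes to 68.4 kcal/mol.

What does the same saddle point cost at the two other levels? Here the calculation gives a barrier in electronic energy above the minimum at the reactant end of the path at M06-2X/def2-TZVP//B3LYP-D3(BJ)/def2-SVP in the gas phase that comes to 71.2 kcal/mol. Next, the calculation gives a barrier in electronic energy above the minimum at the reactant end of the path at ωB97M-V/def2-TZVP//B3LYP-D3(BJ)/def2-SVP in the gas phase that comes to 72.0 kcal/mol.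

What do the reaction energies come to? At the geometry's own level the calculation gives a reaction energy of 40.7 kcal/mol in electronic energy between the minima at the two ends of the path at B3LYP-D3(BJ)/def2-SVP in the gas phase. Then it gives a reaction energy of 35.7 kcal/mol in electronic energy between the minima at the two ends of the path at M06-2X/def2-TZVP//B3LYP-D3(BJ)/def2-SVP in the gas phase. Then it gives a reaction energy of 35.6 kcal/mol in electronic energy between the minima at the two ends of the path at ωB97M-V/def2-TZVP//B3LYP-D3(BJ)/def2-SVP in the gas phase.

Now to your second question, in the same order of levels. According to the calculation, in electronic energy in the gas phase, the change from B3LYP-D3(BJ)/def2-SVP to M06-2X/def2-TZVP//B3LYP-D3(BJ)/def2-SVP raises the barrier, counted from the minimum at the reactant end of the path, by 2.8 kcal/mol. According to the calculation, in electronic energy in the gas phase, the change from B3LYP-D3(BJ)/def2-SVP to ωB97M-V/def2-TZVP//B3LYP-D3(BJ)/def2-SVP raises the barrier, counted from the minimum at the reactant end of the path, by 3.6 kcal/mol.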